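Two bonds define the step `C[C:3](C)(/[CH:6]=[CH:9]/C1CCCC1)[O:1][C:8]#[N:5]>>C[C:3](C)=[CH:6][C@@H:9](C1CCCC1)[N:5]=[C:8]=[O:1]`: N5-C9 forms and O1-C3 breaks. In the reactant, O1 links C3, which carries two methyl groups, to C8 of the cyano group. A double bond joins C6 to C9, and C9 carries the cyclopentyl ring. The remaining bonds of the chain respond to this exchange. C3-C6 rises to a double bond, and C6-C9 drops to a single bond. C8-O1 rises to a double bond, while N5-C8 goes from triple to double. At the transition state the reacting atoms form a ring of six atoms. As drawn, from left to right, this step is a [3,3]-sigmatropic rearrangement of an allylic cyanate or thiocyanate to an isocyanate or isothiocyanate.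

How high is the barrier of this saddle point, and what exactly does that number count? How far does it move from one kind of energy to the next? And how far does it move when the same geometries go to other levels of theory?

A starting convention is needed: energies are given in electronic energy at ωB97M-V/def2-TZVP//B3LYP-D3(BJ)/def2-SVP in the gas phase and a barrier is counted from the reactant at its lowest located minimum, unless something else is named. On that footing the calculation gives a barrier that comes to 14.5 kcal/mol above the reactant at its lowest located minimum, in electronic energy at ωB97M-V/def2-TZVP//B3LYP-D3(BJ)/def2-SVP in the gas phase. The zero-point term comes next, and with it the step has a barrier that comes to 13.4 kcal/mol above the reactant at its lowest located minimum, in electronic energy with zero-point energy at ωB97M-V/def2-TZVP//B3LYP-D3(BJ)/def2-SVP in the gas phase.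

The enthalpy of activation is the enthalpy difference between the saddle point and the reactant. For this quantity the step shows a barrier that comes to 13.3 kcal/mol above the reactant at its lowest located minimum, in enthalpy at ωB97M-V/def2-TZVP//B3LYP-D3(BJ)/def2-SVP in the gas phase. The harmonic treatment of free energy then yields a barrier that comes to 14.2 kcal/mol above the reactant at its lowest located minimum, in free energy (harmonic, 1 atm) at ωB97M-V/def2-TZVP//B3LYP-D3(BJ)/def2-SVP in the gas phase. Handling the low modes after Grimme brings a barrier that comes to 13.7 kcal/mol above the reactant at its lowest located minimum, in free energy (low modes after Grimme, 1 atm) at ωB97M-V/def2-TZVP//B3LYP-D3(BJ)/def2-SVP in the gas phase.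

The standard state is the last thing to vary among the kinds of energy. The harmonic treatment at that standard state has a barrier that comes to 14.2 kcal/mol above the reactant at its lowest located minimum, in free energy (harmonic, 1 M) at ωB97M-V/def2-TZVP//B3LYP-D3(BJ)/def2-SVP in the gas phase. Its counterpart with the Grimme treatment of low modes is a barrier that comes to 13.7 kcal/mol above the reactant at its lowest located minimum, in free energy (low modes after Grimme, 1 M) at ωB97M-V/def2-TZVP//B3LYP-D3(BJ)/def2-SVP in the gas phase.

Now the kind of energy stays electronic and the method varies over fixed structures. In that comparison, keeping the structures of the saddle point and of the minima on both sides as B3LYP-D3(BJ)/def2-SVP gave them, the barrier in electronic energy above the reactant at its lowest located minimum in the gas phase is 8.6 kcal/mol at B3LYP-D3(BJ)/def2-SVP, 12.0 kcal/mol at PBE0-D3(BJ)/def2-SVP, 13.0 kcal/mol at ωB97X-D/6-311+G(d,p), 15.2 kcal/mol at ωB97X-D/def2-SVP and 14.5 kcal/mol at ωB97M-V/def2-TZVP. The same values can be read against the level that produced the geometries. To start with, set against B3LYP-D3(BJ)/def2-SVP, PBE0-D3(BJ)/def2-SVP//B3LYP-D3(BJ)/def2-SVP raises the barrier, counted from the reactant at its lowest located minimum, by 3.4 kcal/mol; both barriers are in electronic energy in the gas phase. Next, set against B3LYP-D3(BJ)/def2-SVP, ωB97X-D/6-311+G(d,p)//B3LYP-D3(BJ)/def2-SVP raises the barrier, counted from the reactant at its lowest located minimum, by 4.4 kcal/mol; both barriers are in electronic energy in the gas phase. Lastly, set against B3LYP-D3(BJ)/def2-SVP, ωB97X-D/def2-SVP//B3LYP-D3(BJ)/def2-SVP raises the barrier, counted from the reactant at its lowest located minimum, by 6.6 kcal/mol; both barriers are in electronic energy in the gas phase.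

The path ends at the isocyanate `CC(C)=C[C@H](N=C=O)C1CCCC1`. The step shows a reaction energy of -27.8 kcal/mol between the minima at the two ends of the path, in electronic energy at B3LYP-D3(BJ)/def2-SVP in the gas phase. The step has a reaction energy of -22.8 kcal/mol between the minima at the two ends of the path, in electronic energy at ωB97M-V/def2-TZVP//B3LYP-D3(BJ)/def2-SVP in the gas phase.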